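The forecaster saw the structures and was handed the bonds that change. It saw no number of the calculation. Here is the step as drawn: `C/[CH:6]=[CH:9]/[CH2:3][O:8]/[CH:1]=[CH:4]\Oc1ccccc1>>C[C@H:6]([CH:9]=[CH2:3])[C@H:4](Oc1ccccc1)[CH:1]=[O:8]`. As drawn, from left to right, this step is a Claisen-type [3,3]-sigmatropic rearrangement of an allyl vinyl or allyl aryl ether, sulfide or amine.

I read the drawing first. C6 bears the methyl group and is double-bonded to C9. C9 is joined to C3, and C3 to O8. O8 is joined to C1, and C1 is double-bonded to C4. C4 bears the phenoxy group. The chain runs C6, C9, C3, O8, C1, C4. Joining its two ends makes a ring of six atoms.

Now the bonds. C4-C6 forms. O8-C3 breaks. C1-O8 rises to a double bond. C3-C9 rises to a double bond. C4-C1 drops to a single bond. C9-C6 drops to a single bond. The shape is a boat: the six ring atoms lie roughly as in the boat form of cyclohexane.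

I follow the forecaster's reasoning next. The forecaster reasoned that a boat should cost more energy than the corresponding chair. It thought that the methyl group on C6 and the phenoxy group on C4 would help only a little. It expected these two groups to come near each other in the boat, and it judged that this would add to the barrier. The forecaster concluded that the barrier should stand somewhat above the chair value.

On the geometry, the forecaster expected O8-C3 to stretch past a normal single bond. It expected C4-C6 to be the longer of the two at the transition state, because that bond would be longer in its final state. It thought that a boat would be a little looser than a chair. The forecaster assumed that the two bonds would change fairly synchronously. It concluded that the transition state would be central.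

I turn to the calculation, energies first. Unless something else is named, an energy here is an electronic energy at ωB97X-D/def2-SVP on geometries from B3LYP-D3(BJ)/def2-SVP in the gas phase and a barrier is counted from the minimum at the reactant end of the path. From end to end, the step comes to a reaction energy of -12.4 kcal/mol between the minima at the two ends of the path, in electronic energy at ωB97X-D/def2-SVP//B3LYP-D3(BJ)/def2-SVP in the gas phase. Then the climb itself. On the geometries optimised at B3LYP-D3(BJ)/def2-SVP, the saddle point's and those of the minima on both sides, the barrier in electronic energy above the minimum at the reactant end of the path in the gas phase comes to 27.7 kcal/mol at B3LYP-D3(BJ)/def2-SVP, 27.0 kcal/mol at B3LYP-D3(BJ)/6-31G(d), 31.8 kcal/mol at PBE0-D3(BJ)/def2-SVP, 33.9 kcal/mol at ωB97X-D/6-311+G(d,p) and 35.9 kcal/mol at ωB97X-D/def2-SVP. The blind forecast of 31.0 kcal/mol for the barrier in electronic energy above the minimum at the reactant end of the path at ωB97X-D/def2-SVP//B3LYP-D3(BJ)/def2-SVP in the gas phase turned out 4.9 kcal/mol too low.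

I take the breaking bond next. It opens with an O8-C3 distance of 1.44 Å at the reactant end of the path. The computed structure then shows an O8-C3 distance of 2.16 Å at the transition state. The forecast of 1.97 Å for O8-C3 turned out 0.19 Å too short.

Now the forming bond. It ends with a C4-C6 distance of 1.56 Å at the product end of the path. The optimised saddle point has a C4-C6 distance of 2.47 Å at the transition state. The forecast of 2.25 Å for C4-C6 turned out 0.22 Å too short.

Lengths are done, and I need a second measure. The charges are IAO charges and the bond orders are of Wiberg's kind, in the IAO basis, at B3LYP-D3(BJ)/def2-SVP. I set each atom beside itself. O8 goes with -0.33 e on O8 at the reactant end of the path against -0.45 e on O8 at the transition state. For the carbon that lets go of it, I read -0.04 e on C3 at the reactant end of the path against -0.16 e on C3 at the transition state.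

I read the bond orders pair by pair. The two drawn as forming and breaking are C4-C6 with a bond order of 0.26 and O8-C3 with a bond order of 0.27. The pair heading for double bonds has C1-O8 with a bond order of 1.48 and C3-C9 with a bond order of 1.51. The remaining pair has C4-C1 with a bond order of 1.39 and C9-C6 with a bond order of 1.45.

How far has each bond come? O8-C3 has made 71% of its change in bond order. C4-C6 has made 27% of its change in bond order. At the transition state, O8-C3 is further along than C4-C6, and along the path O8-C3 changes before C4-C6. The two bonds change less synchronously than the forecaster assumed. The path has a single stage. On average the two forming and breaking bonds stand at 49% of their change in bond order at the transition state. The blind forecast that the transition state would be central holds: the transition state is central.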